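Look at the drawing before you think about any energy. One partner is `C/[CH:3]=[N+:7](/C)[O-:4]`: C3 bears a methyl group and a hydrogen and is double-bonded to N7, and N7 bears a second methyl group and O4. N7 carries the formal plus charge and O4 the formal minus charge. The other partner is a terminal alkyne, here `FC(F)[C:8]#[CH:5]`: C5 bears a hydrogen, and C8 bears the group that varies.

What happens to these two? Here is the reaction as drawn for the difluoromethyl member: `C/[CH:3]=[N+:7](/C)[O-:4].FC(F)[C:8]#[CH:5]>>C[C@H:3]1[N:7](C)[O:4][CH:5]=[C:8]1C(F)F`. Two bonds form, C3-C8 and O4-C5. C3-N7 drops to a single bond. Between C8 and C5, the triple bond of the alkyne becomes a double bond. In all four members the reacting atoms form a ring of five atoms at the transition state.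

What differs, then? The group on C8, which sits directly on a reacting atom. Two members carry a saturated carbon there, and that carbon bears two heteroatoms: two fluorines in the difluoromethyl member, two ring oxygens in the 1,3-dioxolan-2-yl member, whose alkyne is `[CH:5]#[C:8]C1OCCO1`. The other two carry a furan ring, joined through a ring carbon: `[CH:5]#[C:8]c1ccoc1` for the 3-furyl member and `[CH:5]#[C:8]c1ccco1` for the 2-furyl member. In the 2-furyl member the carbon on C8 is bonded to the ring oxygen. In the 3-furyl member one ring carbon stands between them.

From the structures alone, what would you expect? The forecaster reasoned that conjugating groups on C8 should help most. It expected a furan ring to extend the pi system of the alkyne and to spread out whatever develops at C8. It thought that the 2-furyl group would conjugate more strongly than the 3-furyl group, and it expected the lowest barrier for 2-furyl with 3-furyl next. The forecaster reasoned that the difluoromethyl group could not conjugate but would polarize the triple bond by withdrawing electrons, and it expected that group in third place. The forecaster argued that the 1,3-dioxolan-2-yl group would withdraw mildly and would offer nothing at C8, and it expected the highest barrier there.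

What does the calculation say? Unless the sentence names something else, read every energy as electronic energy at ωB97M-V/def2-TZVP on geometries from B3LYP-D3(BJ)/def2-SVP in the gas phase and every barrier as measured from the complex of the two partners. How high are the barriers? The blind forecast that the barriers would rise in the order the 2-furyl member, the 3-furyl member, the difluoromethyl member and the 1,3-dioxolan-2-yl member does not hold: in rising order of the barrier in electronic energy above the complex of the two partners at ωB97M-V/def2-TZVP//B3LYP-D3(BJ)/def2-SVP in the gas phase: the difluoromethyl member, 15.4 kcal/mol; the 2-furyl member, 16.8 kcal/mol; the 1,3-dioxolan-2-yl member, 18.7 kcal/mol; the 3-furyl member, 21.0 kcal/mol. Across the group the calculation finds a range of 5.6 kcal/mol between the lowest and the highest value of the barrier in electronic energy above the complex of the two partners at ωB97M-V/def2-TZVP//B3LYP-D3(BJ)/def2-SVP in the gas phase in the series.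

Now step inside the transition states. Charges are IAO charges and bond orders are Wiberg bond orders in the IAO basis, at B3LYP-D3(BJ)/def2-SVP. How far have the new bonds come? The transition state is early in all four members. For the two members with a saturated carbon on C8, the two forming bonds have made 30% of their change in bond order on average at the transition state of the difluoromethyl member, and the two forming bonds have made 31% of their change in bond order on average at the transition state of the 1,3-dioxolan-2-yl member. Turning to the furan rings, the two forming bonds have made 31% of their change in bond order on average at the transition state of the 3-furyl member, and the two forming bonds have made 31% of their change in bond order on average at the transition state of the 2-furyl member.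

How evenly do the two new bonds change? The computed structures have a synchronicity of 0.99 at the transition state of the difluoromethyl member and a synchronicity of 0.97 at the transition state of the 1,3-dioxolan-2-yl member. Beside them stand a synchronicity of 0.99 at the transition state of the 3-furyl member and a synchronicity of 0.96 at the transition state of the 2-furyl member. Bond by bond, C3-C8 and O4-C5 are about equally far along at the transition state of the difluoromethyl member, and O4-C5 and C3-C8 are about equally far along at the transition state of the 2-furyl member. At the transition state of the 3-furyl member, O4-C5 and C3-C8 are about equally far along.

Now take one length. The optimised structures have a C3-C8 distance of 2.23 Å at the transition state of the difluoromethyl member and a C3-C8 distance of 2.20 Å at the transition state of the 1,3-dioxolan-2-yl member. Next to these you find a C3-C8 distance of 2.26 Å at the transition state of the 3-furyl member and a C3-C8 distance of 2.28 Å at the transition state of the 2-furyl member. Does the C3-C8 distance at the transition state go along with the barrier here? Among the four members, in two of the three pairs that differ in both, the lower barrier in electronic energy above the complex of the two partners at ωB97M-V/def2-TZVP//B3LYP-D3(BJ)/def2-SVP in the gas phase goes with the shorter C3-C8 distance at the transition state, in the other one with the longer: the two do not go one way together; in three further pairs the barrier differs though that distance does not.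

Now the reaction energies. In rising order of the reaction energy in electronic energy between the minima at the two ends of the path at ωB97M-V/def2-TZVP//B3LYP-D3(BJ)/def2-SVP in the gas phase: the difluoromethyl member, -48.6 kcal/mol; the 1,3-dioxolan-2-yl member, -45.6 kcal/mol, and the 2-furyl member, -44.7 kcal/mol, about the same; the 3-furyl member, -41.4 kcal/mol. Does the reaction energy go along with the barrier here? Among the four members, in every pair that differs in both, the lower barrier in electronic energy above the complex of the two partners at ωB97M-V/def2-TZVP//B3LYP-D3(BJ)/def2-SVP in the gas phase goes with the lower reaction energy between the minima at the two ends of the path; in one further pair the barrier differs though the reaction energy does not.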